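`COC(=O)c1ccc([C:5](=O)[O:7]/[CH:4]=[N:6]/C)cc1>>COC(=O)c1ccc([C:5](=O)[N:6](C)[CH:4]=[O:7])cc1`

`C/[N:6]=[CH:4]/[O:7][CH:5]=O>>C[N:6]([CH:4]=[O:7])[CH:5]=O`

The pair shown is made of two reactions of a single class: from left to right as drawn, a Mumm rearrangement each time.

Same four reacting atoms in both reactions: C5, the carbonyl carbon; O7, the oxygen bound to C5 on the left-hand side; C4, which carries one hydrogen; and N6, which carries the methyl group. Left-hand side of each: an open chain with C5 bound to O7, O7 bound to C4, and C4 joined to N6 by a double bond. Right-hand side of each: N6 carries both C4 and C5, which makes it a nitrogen with two carbonyl carbons on it, and O7 is now the carbonyl oxygen of C4.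

Bond changes, told once for both: N6-C5 forms. O7-C5 breaks. C4-O7 rises to a double bond. C4-N6 drops to a single bond.

The one thing changed from member to member is the group on C5. In the hydrogen member it is a hydrogen atom, and the right-hand side has two formyl groups on N6. In the 4-(methoxycarbonyl)phenyl member it is a benzene ring bound to C5 through one ring carbon, with the methoxycarbonyl group at the para position of that ring. On both sides of both reactions, the group sits directly on C5, an atom whose bonds change. The methoxycarbonyl group stands further off, neither on a reacting atom nor next to one.

For both members the reaction energy is taken between the reactant and the product, each at its lowest located minimum, right-hand side less left-hand side; neither kind of energy has structures of its own: structures and harmonic frequencies are those of B3LYP-D3(BJ)/def2-SVP; a difference of 1.0 kcal/mol or less is too close to call; above that, the lower reaction energy is the more negative or less positive one; only the kind of energy changes; level and medium stay B3LYP-D3(BJ)/def2-SVP and the gas phase; in the free energies the temperature is 298.15 K and each molecule is an ideal gas at 1 atm.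

For the reaction energy in electronic energy the calculation returns -19.5 kcal/mol for the 4-(methoxycarbonyl)phenyl member and -23.0 kcal/mol for the hydrogen member; the two differ by 3.5 kcal/mol, with the hydrogen member the lower.

In free energy the reaction energy of the 4-(methoxycarbonyl)phenyl member is -18.1 kcal/mol and that of the hydrogen member -22.0 kcal/mol; the hydrogen member's reaction energy is the lower of the two, by 3.9 kcal/mol.

Run the hydrogen member's reaction forwards and the 4-(methoxycarbonyl)phenyl member's backwards, on paper: the energy of that exchange is the hydrogen member's reaction energy less the 4-(methoxycarbonyl)phenyl member's.

The 4-(methoxycarbonyl)phenyl member's reaction energy shifts by +1.4 kcal/mol between electronic energy and free energy; the hydrogen member's shifts by +1.0 kcal/mol; that takes the difference from -3.5 kcal/mol to -3.9 kcal/mol: a change of 0.4 kcal/mol.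

In this class, where 136 pairs of 109 reactions are counted, a pair's difference changes by a median of 0.6 kcal/mol, against 1.6 kcal/mol for a reaction energy alone, both as sizes; in eight pairs out of ten the change is 1.0 kcal/mol or less; a lower member is named in electronic energy in 96 pairs; in free energy that member stays lower in 91, gives way in none, and the call is too close in 5; this pair is part of that count.

In the case of one more pair from this class, estimate the difference in free energy by the one in electronic energy; eight times out of ten the two lie within 1.0 kcal/mol; in 91 of the 96 ranked pairs the lower member stays the same; for a single reaction energy the median shift is 1.6 kcal/mol, two times the difference's 0.6 kcal/mol or more; the 1.0 kcal/mol reflects how the differences scatter, not how accurate the harmonic treatment is.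

The rule, applied to this pair, misses by 0.4 kcal/mol, within the 1.0 kcal/mol allowed; the ranking is the same both times: the hydrogen member lies lower in electronic energy and in free energy.

How often such an estimate holds was counted on some computed cases of the class; for further cases it may hold less often.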